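In `O=C1C[N:2]=[CH:6]N1>>O=C1C[NH+:2]=[C-:6]N1`, N2-H6 has to form and C6-H6 has to break: how large is the barrier, how far does it shift between two kinds of calculation, and what should I allow for on a next step of this sort?

A class here gathers steps in which the same bonds change; in this step a hydrogen-nitrogen bond forms and a carbon-hydrogen bond breaks; its fellow members are steps that start from one molecule, from two public data sets, recomputed here. In the steps of one class the same bonds change and the same ones share an atom; the members have at most 9 non-hydrogen atoms.

Let us read the reactant, `O=C1C[N:2]=[CH:6]N1`, with care. It is a neutral five-membered ring of three carbon atoms and two nitrogen atoms. Going round from the carbonyl carbon, which bears the oxygen outside the ring, we meet a methylene carbon, then N2, then C6, then a ring nitrogen that carries one hydrogen and closes back to the carbonyl carbon. N2 is bonded to the methylene carbon and, by a double bond, to C6, and it carries no hydrogen. C6 stands between the two ring nitrogens, and its third neighbour is H6. N2 and C6 are direct neighbours, so H6 passes from one end of a bond to the other end of that same bond. At the saddle point the reacting atoms N2, C6 and H6 form a ring of three atoms. New in the product, `O=C1C[NH+:2]=[C-:6]N1`, is the N2-H6 bond: N2 now bears the former H6 and a formal positive charge, while C6 bears no hydrogen and a formal negative charge.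

The geometries come from B3LYP-D3(BJ)/def2-SVP; the barriers, electronic energies in the gas phase, count from the minimum at the reactant end of the path. The barrier of this step: 71.0 kcal/mol at B3LYP/def2-SVP; 71.1 kcal/mol at B3LYP-D3(BJ)/def2-SVP; the move, +0.1 kcal/mol. Of its class 223 steps are computed alike: for them that move has a median of -0.2 kcal/mol, and eight of ten lie between -0.6 kcal/mol and +0.2 kcal/mol: this step lies inside that span. In the median the class hardly moves, by -0.2 kcal/mol: what matters is the allowance; what carries over to a next step computed alike is the barrier at B3LYP/def2-SVP plus the class's median, with an allowance of 0.4 kcal/mol, as an estimate of the barrier at B3LYP-D3(BJ)/def2-SVP: in the class itself that held for eight of ten or more of the steps. With nothing added this step's barrier at B3LYP/def2-SVP lies 0.1 kcal/mol from the one at B3LYP-D3(BJ)/def2-SVP; the class's median brings it to 70.8 kcal/mol, which is 0.3 kcal/mol off: within the allowance; on this step the median added makes the miss larger, not smaller. The 223 steps counted include this step.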